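In the reaction as drawn, `[cH:7]1[cH:4][n:10][n:5][cH:6][n:1]1.CC(=O)N(C)[C:2](C)=[CH2:3]>>CC(=O)N(C)[C@@:2]1(C)[C@H:6]2[N:5]=[N:10][C@H:4]([CH:7]=[N:1]2)[CH2:3]1`, the reacting carbons of the ring are C4 and C6, each bearing one hydrogen, and those of the alkene are C2 and C3.

The step drawn here, read from left to right, is a Diels-Alder reaction of an azine with an alkene or allene.

The left side holds two molecules. The first, `[cH:7]1[cH:4][n:10][n:5][cH:6][n:1]1`, is a six-membered ring of three carbon and three nitrogen atoms, in which C4 and C6 stand opposite each other. The second, `[CH2:3]=[C:2](C)N(C)C(C)=O`, has a methylene end at C3, while C2 carries a methyl group and an amide nitrogen; that nitrogen in turn bears a methyl group and an acetyl group. The right side holds one molecule, `CC(=O)N(C)[C@:2]1(C)[CH2:3][C@H:4]2[CH:7]=[N:1][C@@H:6]1[N:5]=[N:10]2`, a bicyclic structure with C4 and C6 as its bridgehead atoms. The new bonds are two. C4-C3 forms, joining the methylene end to the ring, and C6-C2 forms, joining the amide-bearing carbon to the ring. C3-C2 drops to a single bond. In the azine part, C4-N10, N5-C6, C7-C4 and C6-N1 each drop to a single bond. N10-N5 rises to a double bond, and C7-N1 rises to a double bond. The product is drawn with a defined configuration at C2, C4 and C6.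

In this class two molecules become one; each reaction energy is the difference between the separate, relaxed molecules of the two sides: what the product side has, less what the reactant side has; the geometries, the harmonic frequencies and the energies all come from one level, B3LYP-D3(BJ)/def2-SVP in the gas phase.

The correction of this step is +4.6 kcal/mol: its reaction energy is -11.2 kcal/mol in electronic energy and -6.6 kcal/mol with zero-point energy.

Every vibration keeps some energy even at absolute zero, its zero-point energy; where two molecules join, part of their translation and rotation turns into new vibrations, which add to the product side's zero-point energy.

Whatever the class, over 22,029 computed steps in which two molecules become one, the largest with 28 non-hydrogen atoms, the middle one of the corrections is +4.5 kcal/mol; four in five stay between +3.4 kcal/mol and +5.6 kcal/mol; a step of an unknown class can go by this: add 4.5 kcal/mol to its electronic reaction energy, give or take 1.1 kcal/mol. That count is mostly of cycloadditions, though, and a whole class of any kind can lie outside its margin.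

Counting this class alone, 586 steps give a median correction of +4.1 kcal/mol, four in five between +3.6 kcal/mol and +4.6 kcal/mol; this step lies at the upper end of that range.

On a further step of the class the estimate of the reaction energy with zero-point energy is its electronic reaction energy plus 4.1 kcal/mol, give or take 0.5 kcal/mol (how far that range reaches from its median); the two margins come from how far the corrections scatter; the error of the level itself is in neither.

For this step the coarser estimate is -6.7 kcal/mol, the computed value -6.6 kcal/mol: 0.1 kcal/mol away, inside the coarser rule's margin of 1.1 kcal/mol.

With the class's median instead, -11.2 kcal/mol plus 4.1 kcal/mol makes -7.1 kcal/mol, 0.5 kcal/mol away from the computed -6.6 kcal/mol, inside the class's margin of 0.5 kcal/mol; of the two the rule by the count of molecules lands nearer.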